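`C/[N:7]=[N+:3](\C)[N-:9]C(=O)C(F)(F)F.c1ccc([C:8]#[CH:2])nc1>>C[N:7]1[N:3](C)[N:9](C(=O)C(F)(F)F)[C:8](c2ccccn2)=[CH:2]1`

`C/[N:7]=[N+:3](\C)[N-:9]C(=O)C(F)(F)F.CC(C)[C:8]#[CH:2]>>CC(C)[C:8]1=[CH:2][N:7](C)[N:3](C)[N:9]1C(=O)C(F)(F)F`

Taken from left to right as drawn, the one reaction is a 1,3-dipolar cycloaddition of an azimine to an alkyne and so is the other.

The one change between the two structures is the group on C8: the 2-pyridyl member has a 2-pyridyl ring there, the isopropyl member an isopropyl group. On the left-hand side of each reaction stand two separate molecules. One is the same azimine in both members, an open chain of three nitrogens, N7, N3 and N9. N7 carries a methyl group and is double-bonded to N3; N3 carries a methyl group and a formal positive charge; N9 carries a formal negative charge and a trifluoroacetyl group. The other molecule is a terminal alkyne, with a triple bond C2-C8 and a hydrogen on C2. On the right-hand side of each reaction stands one neutral molecule with a five-membered ring of N7, N3, N9, C8 and C2. Two bonds form, N7-C2 and N9-C8, and they close that ring. N7-N3 drops to a single bond, and C2-C8 is a double bond on the right-hand side. The two formal charges are gone. The changed group stands directly on C8, an atom whose bonds change, on both sides: on the left-hand side at one end of the triple bond, on the right-hand side on a ring carbon bonded to N9. The 2-pyridyl ring is joined through the carbon next to its ring nitrogen, the isopropyl group through the carbon that bears its two methyl groups.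

Structures are not part of the comparison: reactants and products are those optimised at B3LYP-D3(BJ)/def2-SVP for both levels; neither the kind of energy nor the medium changes: each number is an electronic reaction energy in the gas phase; a difference of 1.0 kcal/mol or less is too close to call; above that, the lower reaction energy is the more negative or less positive one; either member's reaction energy is a difference between the separate, relaxed molecules of the two sides: right-hand side less left-hand side.

At B3LYP-D3(BJ)/def2-SVP the 2-pyridyl member shows a reaction energy of -68.4 kcal/mol, the isopropyl member one of -66.4 kcal/mol, so that the 2-pyridyl member lies 2.0 kcal/mol lower.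

The 2-pyridyl member has a reaction energy of -56.4 kcal/mol at B3LYP-D3(BJ)/def2-TZVP, the isopropyl member one of -54.6 kcal/mol; the 2-pyridyl member's reaction energy is the lower of the two, by 1.8 kcal/mol.

Subtracting the 2-pyridyl member's reaction energy from the isopropyl member's gives the energy of a formal exchange: the isopropyl member's reaction forwards, the 2-pyridyl member's backwards.

As the level changes, the 2-pyridyl member's reaction energy shifts by +12.0 kcal/mol, the isopropyl member's by +11.8 kcal/mol; with its sign, the difference is +2.0 kcal/mol before and +1.8 kcal/mol after the change, 0.2 kcal/mol apart.

The count for this class covers 570 pairs built from 377 reactions: the median sizes are 9.5 kcal/mol for the shift of a reaction energy and 1.1 kcal/mol for the change of a difference; in eight pairs out of ten the change stays at 1.8 kcal/mol or less; for the 447 pairs that can be ranked at B3LYP-D3(BJ)/def2-SVP, the ranking at B3LYP-D3(BJ)/def2-TZVP is the same in 411, reversed in none and too close to call in 36; this pair is part of that count.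

For one more pair from the class, the difference at B3LYP-D3(BJ)/def2-TZVP can be put equal to the one at B3LYP-D3(BJ)/def2-SVP, a rule that is off by 1.8 kcal/mol or less eight times out of ten; the lower member stays the lower in 411 of 447 pairs that can be ranked; the 1.1 kcal/mol of a difference compares with 9.5 kcal/mol for a reaction energy on its own: at least double; whether either level is right in itself, these counts do not say.

Held against that rule, this pair's difference changes by 0.2 kcal/mol, within the rule's 1.8 kcal/mol; the ranking is the same both times: the 2-pyridyl member lies lower at B3LYP-D3(BJ)/def2-SVP and at B3LYP-D3(BJ)/def2-TZVP.

How often such an estimate holds was counted on some computed cases of the class; for further cases it may hold less often.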